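`COC[C:1](=[O:9])[N:3](C)[SiH:2](C)C`

Start with the atoms that react, and look at what surrounds them. C1 is a carbonyl carbon: it carries the oxygen O9 by a double bond, the nitrogen N3 by a single bond, and a methoxymethyl group. N3 carries a methyl group and, besides C1, the silicon Si2. What does Si2 bear? Two methyl groups and one hydrogen. You have an amide, then, with a dimethylsilyl group on its nitrogen. You write the reaction like this: `COC[C:1](=[O:9])[N:3](C)[SiH:2](C)C>>COC/[C:1]([O:9][SiH:2](C)C)=[N:3]\C`. The step drawn here, read from left to right, is a 1,3-shift of a silyl group from nitrogen to oxygen. Which bonds change? Si2-N3 breaks, and N3-C1 rises to a double bond. C1-O9 drops to a single bond, and Si2-O9 is the new bond. What have you got now? A silyl imidate, with the silicon on O9 and only the methyl group left on N3 beside C1. The geometries come from B3LYP-D3(BJ)/def2-SVP; the barriers, electronic energies in the gas phase, count from the reactant at its lowest located minimum. The barrier of this step: 17.2 kcal/mol at B3LYP-D3(BJ)/def2-SVP; 17.0 kcal/mol at B3LYP-D3(BJ)/def2-TZVP; the move, -0.2 kcal/mol. In its class, 185 steps computed alike, the same change comes to -0.5 kcal/mol in the median and to between -0.9 kcal/mol and -0.2 kcal/mol in eight of ten: this step lies at the upper edge of that span. The barrier at B3LYP-D3(BJ)/def2-TZVP of a next step computed alike is estimated by its barrier at B3LYP-D3(BJ)/def2-SVP with the class's median added, give or take 0.4 kcal/mol: eight of ten or more of the counted steps lay inside. With nothing added this step's barriers at B3LYP-D3(BJ)/def2-SVP and at B3LYP-D3(BJ)/def2-TZVP lie 0.2 kcal/mol apart; once the median is added the distance is 0.3 kcal/mol (the sum: 16.7 kcal/mol): within the allowance; here the barrier at B3LYP-D3(BJ)/def2-SVP taken as it is lies nearer than the sum. This step is itself among the 185 steps counted.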